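`CO[C@@H:9]1[CH2:1][N:8]1[N:5]=O`

I start with the drawing, as I would at my desk. The ring is a three-membered one, an aziridine. C9 carries a methoxy group and one hydrogen, C1 is a plain methylene with two hydrogens, and N8 carries the nitroso group through N5, which is double-bonded to the oxygen. So the two ring carbons are different, and each is bonded to N8. The reaction as drawn is `CO[C@@H:9]1[CH2:1][N:8]1[N:5]=O>>CO[CH:9]=[CH2:1].O=[N+:5]=[N-:8]`. As drawn, from left to right, this step is a cheletropic loss of nitrous oxide from an N-nitrosoaziridine.

On the right-hand side N8 has left the ring. C9-N8 breaks and C1-N8 breaks. N8 is the one atom that holds both of these ring bonds. C9-C1 rises to a double bond, and this new alkene keeps the methoxy group on C9. C9 keeps its hydrogen and C1 keeps its two. N8-N5 rises to a double bond as well, with N8 now the terminal nitrogen of nitrous oxide and N5 its central atom, still bearing the oxygen. The methoxy group is the same on both sides. The drawing tells which bonds go, and it leaves open how they go.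

For the figures, energies are given in electronic energy at B3LYP-D3(BJ)/def2-SVP in the gas phase, unless something else is named, and a barrier is counted from the minimum at the reactant end of the path. The bond orders are of Wiberg's kind, in the IAO basis.

Now look at the two ring bonds on N8: at 1% of the stretch of the path in which the bonds change the electronic energy at B3LYP-D3(BJ)/def2-SVP in the gas phase is 5.5 kcal/mol above the minimum at the reactant end of the path, with C9-N8 at 1.50 Å (bond order 0.84), C1-N8 at 1.47 Å (0.93). Keep an eye on C9 and on C1 from here on.

Where does the transition state lie? The transition state comes at 47% of the stretch of the path in which the bonds change. Looking at N8 and its two ring carbons there, at 47% of the stretch of the path in which the bonds change the electronic energy at B3LYP-D3(BJ)/def2-SVP in the gas phase is 14.4 kcal/mol above the minimum at the reactant end of the path, with C9-N8 at 1.99 Å (bond order 0.36), C1-N8 at 1.54 Å (0.84). How far on is the change in bond order there? The two breaking bonds have made 36% of their change in bond order at the transition state, on average: by that measure (under 40% early, over 60% late) it is early; where it lies on the way, in per cent of the stretch, is another measure.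

How high is that transition state? The calculation finds a barrier of 14.4 kcal/mol in electronic energy above the minimum at the reactant end of the path at B3LYP-D3(BJ)/def2-SVP in the gas phase. Beside it stands a barrier of 16.4 kcal/mol in electronic energy above the minimum at the reactant end of the path at ωB97M-V/def2-TZVP//B3LYP-D3(BJ)/def2-SVP in the gas phase.

Do C9-N8 and C1-N8 go together or one after the other? Along the path C1-N8 lags behind C9-N8. C9-N8 is half changed at 40% of the stretch of the path in which the bonds change, and C1-N8 is half changed at 73% of that stretch. Along the path the bonds change in one stage.

At 47% of the stretch of the path in which the bonds change the path is not yet at its end: the energy there lies 45.7 kcal/mol above the minimum at the product end of the path. The calculation gives the step a -31.3 kcal/mol reaction energy in electronic energy between the minima at the two ends of the path at B3LYP-D3(BJ)/def2-SVP in the gas phase.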